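A methyl group on nitrogen and an acyl group on oxygen sit at the two ends of the chain in `C/[N:3]=[CH:2]/[CH:7]=[CH:8]\[O:1][C:5](=O)c1cccc(Cl)c1>>C[N:3](/[CH:2]=[CH:7]\[CH:8]=[O:1])[C:5](=O)c1cccc(Cl)c1`. The step drawn here, read from left to right, is a 1,5-shift of an acyl group from oxygen to nitrogen. In the reactant, N3 is an imine nitrogen: it carries the methyl group and is joined by a double bond to C2. C2 carries one hydrogen and a single bond to C7. C7 and C8 each carry one hydrogen and share a double bond, and C8 bears O1. C2 and O1 stand cis across the C7-C8 double bond, and the methyl group and C7 stand trans across the N3-C2 double bond. O1 is the oxygen of an enol ester: its other bond goes to C5, the carbonyl carbon of the acyl group. C5 carries its own carbonyl oxygen and a benzene ring with a chlorine meta to C5. The chain of N3, C2, C7, C8 and O1 links the atom that takes up the acyl group with the atom that holds it. Between the two sides, the N3-C5 bond forms and the O1-C5 bond breaks. N3-C2 drops to a single bond, C2-C7 rises to a double bond, C7-C8 drops to a single bond, and C8-O1 rises to a double bond. The product is an amide with a new aldehyde end: N3 now bears the methyl group, C2 and the acyl group, C8 bears one hydrogen and the carbonyl oxygen O1, and N3 and C8 stand cis across the new C2-C7 double bond. On geometries from B3LYP-D3(BJ)/def2-SVP throughout: electronic energies in the gas phase, with barriers from the reactant at its lowest located minimum. This step's barrier is 15.0 kcal/mol at M06-2X/def2-TZVP and 13.7 kcal/mol at ωB97M-V/def2-TZVP: it moves by -1.3 kcal/mol. Of its class 96 steps are computed alike: for them that move has a median of -0.8 kcal/mol, and eight of ten lie between -1.8 kcal/mol and -0.5 kcal/mol: this step lies inside that span. What to allow for on a next step of this class computed alike: 1.0 kcal/mol around the barrier at M06-2X/def2-TZVP with the class's median added, as in eight of ten or more of these steps. This step's own sum, 14.2 kcal/mol, misses its barrier at ωB97M-V/def2-TZVP by 0.5 kcal/mol: within the allowance; with nothing added the two barriers lie 1.3 kcal/mol apart; this step is one of the 96 steps counted.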